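On seeing the structures, the forecaster thought of a cycloaddition in which a four-atom unit of one molecule would meet a two-atom unit of the other. The drawn reaction is `CC[C:3](=[CH2:4])[CH:6]=[O:9].C1[CH:8]=[CH:5]1>>CC[C:3]1=[CH:6][O:9][C@@H:5]2C[C@@H:8]2[CH2:4]1`. In the aldehyde, C4 is a terminal methylene carbon doubly bonded to C3, C3 carries an ethyl group and the formyl carbon C6, and C6 is doubly bonded to O9. The other molecule is a three-membered carbocycle whose double bond joins C8 and C5. As drawn, C4-C8 forms and O9-C5 forms. Within the aldehyde, C4-C3 drops to a single bond, C3-C6 rises to a double bond, and C6-O9 drops to a single bond. In the small ring, C8-C5 drops to a single bond. The product `CC[C:3]1=[CH:6][O:9][C@@H:5]2C[C@@H:8]2[CH2:4]1` holds a six-membered ring with one oxygen atom, and this ring shares the C5 and C8 edge with the three-membered ring that is kept. For the names used below, partner A is `[CH2:4]=[C:3]([CH:6]=[O:9])CC`, which bears C3, C4, C6 and O9, and partner B is `[CH:5]1=[CH:8]C1`, which bears C5 and C8.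

The forecaster reasoned that the small ring would be an unusually willing two-atom component, since its double-bond carbons should relax as they turn toward tetrahedral. It reasoned that this relief should lower the barrier and should also place the product well below the starting pair. From that energy release the forecaster inferred that the saddle point should come early, with both new bonds still long against their final lengths. The forecaster pictured the aldehyde as the electron-poor component and the small ring as the richer one, so that the bond to the terminal carbon C4 should be the shorter of the two. It thought that oxygen would be the poorer partner for bonding to an alkene carbon, so that the carbon-oxygen contact should stay longer. On the height of the climb, the forecaster argued that closing two bonds at once from a weakly bound complex should still carry a cost, while it expected that cost to stay under that of an ordinary alkene with the same aldehyde.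

In the calculation, the reacting atoms form a ring of six atoms at an exo saddle point, and the path runs in one stage. The carbon-carbon contact comes first in the geometry: the optimised saddle point has a C4-C8 distance of 2.15 Å at the transition state, against a C4-C8 distance of 1.52 Å at the product end of the path. For this contact, the blind forecast of 2.18 Å for C4-C8 at the transition state was 0.03 Å too long, which counts as a hit. The carbon-oxygen contact is located with an O9-C5 distance of 2.26 Å, and the ring oxygen ends with an O9-C5 distance of 1.40 Å at the product end of the path. The blind forecast of 2.42 Å for O9-C5 at the transition state was 0.16 Å too long.

Lengths alone leave open how much bonding is in place, and for that question charges are IAO charges and bond orders are Wiberg bond orders in the IAO basis, at B3LYP-D3(BJ)/def2-SVP. Counted in this way, C4-C8 has made 35% of its change in bond order at the transition state, and O9-C5 has made 22% of its change in bond order. On average the two forming bonds stand at 28% of their change in bond order. The bonds of the two original frameworks stand at a C4-C3 bond order of 1.51, a C3-C6 bond order of 1.23 and a C6-O9 bond order of 1.63. The double bond of the small ring shows a C8-C5 bond order of 1.55. As to the flow of electrons between the molecules, partner A has taken up 0.09 e of charge at the transition state. On the place of the saddle point along the path, the blind forecast that the transition state would be early holds: this is an early transition state.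

What remains is the energy, and here energies are given in electronic energy at ωB97M-V/def2-TZVP//B3LYP-D3(BJ)/def2-SVP in the gas phase, unless something else is named, and a barrier is counted from the complex of the two partners. The far end of the path is reached with a -53.0 kcal/mol reaction energy in electronic energy between the minima at the two ends of the path at ωB97M-V/def2-TZVP//B3LYP-D3(BJ)/def2-SVP in the gas phase. The cost of reaching the saddle point can be split between the two molecules: the 13.4 kcal/mol of electronic energy to distort partner A, the 7.2 kcal/mol of electronic energy to distort partner B and the electronic interaction energy of -8.6 kcal/mol between them add up to the barrier of 12.0 kcal/mol in electronic energy above the separated molecules at B3LYP-D3(BJ)/def2-SVP in the gas phase. The choice of functional on the fixed geometries is the next matter. Among the other functionals tried, one yields a 13.2 kcal/mol barrier in electronic energy above the complex of the two partners at PBE0-D3(BJ)/def2-TZVP//B3LYP-D3(BJ)/def2-SVP in the gas phase. Another yields an 18.6 kcal/mol barrier in electronic energy above the complex of the two partners at M06-2X/6-311+G(d,p)//B3LYP-D3(BJ)/def2-SVP in the gas phase. The reference treatment arrives at a 19.1 kcal/mol barrier in electronic energy above the complex of the two partners at ωB97M-V/def2-TZVP//B3LYP-D3(BJ)/def2-SVP in the gas phase. Set against this value, the blind forecast of 20.0 kcal/mol for the barrier in electronic energy above the complex of the two partners at ωB97M-V/def2-TZVP//B3LYP-D3(BJ)/def2-SVP in the gas phase was 0.9 kcal/mol too high, which counts as a hit.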